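`COC[N:3]=[N+:2]=[N-:4].CC(C)[C:7](C)=[CH2:5]`

I need two new bonds, N3-C5 and N4-C7, and I write the reaction down to see them: `COC[N:3]=[N+:2]=[N-:4].CC(C)[C:7](C)=[CH2:5]>>COC[N:3]1[N:2]=[N:4][C@@:7](C)(C(C)C)[CH2:5]1`. No bond is drawn as breaking outright. As drawn, from left to right, this step is a 1,3-dipolar cycloaddition of an azide to an alkene.

I take the partners one at a time. The azide is `COC[N:3]=[N+:2]=[N-:4]`. N3 carries the methoxymethyl group, N2 stands in the middle of the chain, and N4 is the terminal nitrogen. The oxygen of the methoxymethyl group stays out of the bond changes as drawn. The alkene is `[CH2:5]=[C:7](C)C(C)C`. C5 is a methylene end, and C7 carries a methyl group and an isopropyl group. C5 keeps its two hydrogens. The methyl and isopropyl groups on C7 keep their bonds as drawn.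

I pair the partners up by the labels. N3 goes onto the methylene end, and N4 goes onto the substituted carbon. N4 holds only N2 as a neighbour in the azide; in the product it has N2 and C7. Now the drawn changes. N3-N2 drops to a single bond. C5-C7 drops to a single bond. N2-N4 is drawn double on both sides. The product holds a ring of five atoms, three nitrogens and two carbons. C7 bears four different groups there: methyl, isopropyl, N4 and C5.

The path is what I follow now, from the reactant end. I fix my terms: the level is B3LYP-D3(BJ)/def2-SVP in the gas phase, the energies are given in electronic energy and a barrier is counted from the complex of the two partners, unless something else is named. For the bonds, charges are IAO charges and bond orders are Wiberg bond orders in the IAO basis.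

I look at N3 and C5, then at N4 and C7. Once 4% of the stretch of the path in which the bonds change lies behind, the electronic energy at B3LYP-D3(BJ)/def2-SVP in the gas phase has come to 11.9 kcal/mol above the complex of the two partners; N3-C5 measures 2.51 Å (bond order 0.06), N4-C7 measures 2.61 Å (0.05).

Where does the transition state lie? 44% of the stretch of the path in which the bonds change lies before the transition state. The transition state carries a barrier of 20.2 kcal/mol at B3LYP-D3(BJ)/def2-SVP in the gas phase, in electronic energy, above the complex of the two partners, alongside a barrier of 24.7 kcal/mol at ωB97M-V/def2-TZVP//B3LYP-D3(BJ)/def2-SVP in the gas phase, in electronic energy, above the complex of the two partners.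

How far have the two forming bonds come there? At the transition state the two forming bonds stand, on average, at 34% of their change in bond order; under 40% counts as early and over 60% as late, so it is early; the per cent of the stretch measures something else, the place on the way. The path has a single stage.

My next stop is N3-C5 and N4-C7 once more. Once 50% of the stretch of the path in which the bonds change lies behind, the electronic energy at B3LYP-D3(BJ)/def2-SVP in the gas phase has come to 19.8 kcal/mol above the complex of the two partners; N3-C5 measures 2.10 Å (bond order 0.40), N4-C7 measures 2.08 Å (0.42). The path goes on beyond the point at 50% of that stretch: the energy there is still 42.0 kcal/mol above the minimum at the product end of the path. The calculation gives a -22.2 kcal/mol reaction energy at B3LYP-D3(BJ)/def2-SVP in the gas phase, in electronic energy, between the minima at the two ends of the path.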